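Drawn out, the step reads `C([C@H]1Cc2c(N1)cccc2)(N(C[CH:1]=[CH2:5])c1[c:4]c(ccc1C(F)(F)F)C(F)(F)F)=O>>c1cc(c2[c:4]([CH2:5][CH:1]CN2C(=O)[C@H]2Cc3c(N2)cccc3)c1C(F)(F)F)C(F)(F)F`. In the reactant, C4 is a ring carbon with an open valence. One ring neighbour of C4 bears the amide nitrogen and the other bears a trifluoromethyl group. A second trifluoromethyl group sits on the other ring carbon next to the nitrogen-bearing one. That nitrogen also carries the allyl group, whose double bond joins C1 to the terminal methylene C5. C5-C4 forms, and C5-C1 turns into a single bond. In the product the unpaired electron sits on C1. The drawing shows an attack of an aryl radical on an allyl group that closes a six-membered ring.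

The forecaster reasoned that the radical at C4 was very reactive and that trading a pi bond for a strong carbon-carbon sigma bond would release a great deal of energy. The transition state should then be early, with a long forming bond. It also reasoned that the two trifluoromethyl groups would make the radical slightly more electrophilic. The forecaster expected the free energy barrier to sit a little above the electronic one, because freezing rotations about the nitrogen-allyl bonds should cost some entropy.

Now the transition state. The optimised structure shows a C5-C4 distance of 2.35 Å in the transition state. The forecast of 2.32 Å for C5-C4 turned out 0.03 Å too short. The alkene bond comes in with C5-C1 at 1.32 Å at the path's start, beside C5-C1 measuring 1.34 Å at the saddle point.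

For the climb itself, barriers count from the reactant-side minimum, in gas-phase free energy (298 K and 1 atm, low modes treated after Grimme). Behind geometries and energies stands the neural network potential OrbMol v2. The calculation arrives at a barrier that comes to 5.6 kcal/mol. The blind forecast of 9.0 kcal/mol for the barrier lay 3.4 kcal/mol too high. The barrier belongs to a single initial conformer.

In the product, the new ring bond shows C5-C4 of length 1.51 Å at the product end of the path, with C5-C1 of length 1.50 Å in the path's last minimum. The step as a whole carries a -34.7 kcal/mol reaction energy from start to end of the path. The potential imitates ωB97M-V in def2-TZVPD.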